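The cyclopropyl member: `C=CC[N+:5](=[CH2:6])[O-:9].C1CC1[C:3]#[CH:8]>>C=CC[N:5]1[CH2:6][CH:8]=[C:3](C2CC2)[O:9]1`. The methyl member: `C=CC[N+:5](=[CH2:6])[O-:9].C[C:3]#[CH:8]>>C=CC[N:5]1[CH2:6][CH:8]=[C:3](C)[O:9]1`.

Read from left to right, both reactions drawn here are of one class: each is a 1,3-dipolar cycloaddition of a nitrone to an alkyne.

The single change between the two structures is the group on C3: a cyclopropyl ring in the cyclopropyl member, a methyl group in the methyl member. Everything else is shared. The nitrone, the same molecule in both reactions, has a positively charged N5 that bears an allyl group and a double bond to the methylene carbon C6, and a negatively charged O9 bonded to N5. The alkyne partner is terminal: C8 carries hydrogen, and C3 carries the varied group. In both reactions two bonds form, C6-C8 and O9-C3, and no bond breaks as drawn. C6-N5 drops to a single bond. C8-C3 drops from a triple to a double bond. The varied group stands directly on C3, an atom that forms one of the new bonds. Each product is a neutral five-membered ring running N5, C6, C8, C3, O9, with the allyl group on N5 and no formal charge on N5 or O9. The cyclopropyl member's product has the cyclopropyl ring on C3, the methyl member's the methyl group.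

A barrier means, for both members, the height above the separated molecules; the geometries come from B3LYP-D3(BJ)/def2-SVP for both levels; a gap is called only where it is larger than 1.0 kcal/mol; the barriers are given in electronic energy, in the gas phase.

At B3LYP/def2-SVP the barrier is 15.0 kcal/mol for the cyclopropyl member and 13.4 kcal/mol for the methyl member: the two lie 1.6 kcal/mol apart, and the methyl member has the lower barrier.

At B3LYP-D3(BJ)/def2-SVP, the cyclopropyl member has a barrier of 7.8 kcal/mol and the methyl member one of 7.7 kcal/mol; with 0.1 kcal/mol between the two, the barriers are too close to call.

Set against B3LYP/def2-SVP, B3LYP-D3(BJ)/def2-SVP moves the cyclopropyl member's barrier by -7.2 kcal/mol and the methyl member's by -5.7 kcal/mol; the methyl member's barrier less the cyclopropyl member's makes a gap of -1.6 kcal/mol before the change and of -0.1 kcal/mol after, a move of 1.5 kcal/mol.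

Across 266 counted pairs of 274 reactions in this class, barriers move by 7.4 kcal/mol in the median, gaps by 0.6 kcal/mol, each taken without its sign; in eight of ten pairs the gap moves by 1.1 kcal/mol at most; where the gap is called at B3LYP/def2-SVP, in 181 pairs, the order holds at B3LYP-D3(BJ)/def2-SVP in 157, turns in 2 and is too close to call in 22; the count takes in this pair too.

If a further pair of this class is in question, the gap at B3LYP/def2-SVP carries over to B3LYP-D3(BJ)/def2-SVP as it is, within 1.1 kcal/mol in eight cases of ten; against a gap's 0.6 kcal/mol, a barrier's own median move is 7.4 kcal/mol: twice as much or more; these numbers are on the change of level alone, not on how true either level is.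

This pair's gap moves by 1.5 kcal/mol, beyond the allowance of 1.1 kcal/mol; the methyl member has the lower barrier at B3LYP/def2-SVP; at B3LYP-D3(BJ)/def2-SVP the two are too close to call.

How often such an estimate holds was counted on some computed cases of the class; for further cases it may hold less often.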